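The structures as drawn put a carboxyl group on one side and, on the other, a ring carbon with two hydroxyl groups next to a ring methylene: `C[C:2](O)=[O:6].O[C:7]1([OH:5])N[CH2:4]1>>C[C:2](O)([OH:6])[CH2:4]N[C:7](O)=[O:5]`. The class of this step gathers steps that start from two molecules, drawn from a public data set and recomputed at one level, in each of which, as here, a carbon-carbon bond forms, a hydrogen-oxygen bond forms, a carbon-carbon bond breaks, a hydrogen-oxygen bond breaks, a carbon-oxygen single bond becomes a double bond and a carbon-oxygen double bond becomes a single bond. The sorting looks at the changing bonds and at which of them share an atom, at nothing beyond in the molecules; the members hold up to 10 non-hydrogen atoms.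

One molecule is acetic acid. Its C2 bears a methyl group and a hydroxyl group and is double-bonded to O6. The other molecule is a three-membered ring of C7, C4 and a nitrogen that carries a hydrogen. C7 bears two hydroxyl groups, and one of them is O5 with its hydrogen H5. C4 is the ring methylene, joined to C7 and to the ring nitrogen. C4-C7 breaks, and the ring opens at that bond. C2-C4 forms, joining the carbon of the acid to the ring methylene. O5-H5 breaks and O6-H5 forms. C7-O5 rises to a double bond and C2-O6 drops to a single bond. At the saddle point the reacting atoms form a ring of six atoms: C2, C4, C7, O5, H5 and O6. New in the product is an open chain in which C4 links C2 to the nitrogen: C2 now bears two hydroxyl groups beside its methyl group and C4, and C7 bears the nitrogen, a hydroxyl group and the double-bonded O5, a carbamic acid group.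

One level throughout, B3LYP-D3(BJ)/def2-SVP, geometries and harmonic frequencies included; 298.15 K, ideal gases at 1 atm each; in this class two molecules meet at the saddle point; each barrier is taken from the separated molecules. To reach a free energy of activation the electronic barrier is corrected for zero-point energy, for thermal enthalpy and, through minus the temperature times its change, for entropy. A correction of +12.7 kcal/mol leads from this step's barrier of 23.0 kcal/mol in electronic energy to 35.7 kcal/mol in free energy. The entropy term alone comes to +14.4 kcal/mol: at the saddle point two molecules move as one unit, and free motion has turned into vibration. +10.8 kcal/mol is the median correction over 109 of the class's steps, and +9.4 kcal/mol to +12.7 kcal/mol holds four in five of them; the step told here lies at the upper end of that range. An estimate for a further step of the class: its electronic barrier and 10.8 kcal/mol on top, give or take 1.9 kcal/mol; at least four counted steps in five bear that out. 23.0 kcal/mol plus 10.8 kcal/mol makes 33.8 kcal/mol; computed: 35.7 kcal/mol; the gap, 1.9 kcal/mol, lies inside the margin. With the geometries unchanged, a better level, ωB97M-V/def2-TZVP, gives this step an electronic barrier of 32.9 kcal/mol.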